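`C[C:1]([CH:4]=[CH2:8])=[CH2:3].C[C:9]([N+](=O)[O-])=[CH2:2]>>C[C:1]1=[CH:4][CH2:8][CH2:2][C@@:9](C)([N+](=O)[O-])[CH2:3]1`

`FC(F)(F)[C:1]([CH:4]=[CH2:8])=[CH2:3].C[C:9]([N+](=O)[O-])=[CH2:2]>>C[C@:9]1([N+](=O)[O-])[CH2:3][C:1](C(F)(F)F)=[CH:4][CH2:8][CH2:2]1`

Read from left to right, both reactions drawn here are of one class: each is a Diels-Alder reaction.

The methyl member and the trifluoromethyl member share one partner, an alkene in which the methylene carbon C2 is double-bonded to C9, and C9 carries a methyl group and a nitro group. They also share the four-carbon skeleton of the other partner, a diene in which C3 is double-bonded to C1, C1 is singly bonded to C4, and C4 is double-bonded to C8. In both reactions, two bonds form: C8-C2 and C3-C9. No pair of bonded atoms comes apart. C1-C3 drops to a single bond, C8-C4 drops to a single bond, C2-C9 drops to a single bond, and C4-C1 rises to a double bond. The one group that is changed stands on C1: a methyl group in the methyl member, a trifluoromethyl group in the trifluoromethyl member. C1 is in neither new bond; it is directly bonded to C3, one end of the new bond C3-C9. Each product is a cyclohexene whose six ring atoms run C1, C4, C8, C2, C9, C3, with its ring double bond between C1 and C4. C9 is a ring carbon bearing the methyl and nitro groups, and C1 bears the changed group.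

The geometries come from B3LYP-D3(BJ)/def2-SVP for both levels; both members' barriers are counted from the separated molecules; which barrier is the lower is said only for gaps over 1.0 kcal/mol; the barriers are given in electronic energy, in the gas phase. Each member's transition state is the exo one; the endo paths are not compared here. The barriers at M06-2X/def2-TZVP are 17.1 kcal/mol for the methyl member and 15.2 kcal/mol for the trifluoromethyl member: the trifluoromethyl member has the lower barrier, by 1.9 kcal/mol. At ωB97M-V/def2-TZVP the calculation gives 18.3 kcal/mol for the methyl member and 16.0 kcal/mol for the trifluoromethyl member; the trifluoromethyl member's is the lower by 2.3 kcal/mol. The methyl member's barrier moves by +1.2 kcal/mol from M06-2X/def2-TZVP to ωB97M-V/def2-TZVP, the trifluoromethyl member's by +0.8 kcal/mol; with its sign, as the trifluoromethyl member's barrier less the methyl member's, the gap reads -1.9 kcal/mol and then -2.3 kcal/mol: a move of 0.4 kcal/mol. Over 3,577 counted pairs, made of 3,821 reactions of this class, the sizes of the moves have these medians: 0.8 kcal/mol for a barrier, 0.2 kcal/mol for a gap; for eight of ten gaps the move is 0.3 kcal/mol or less; among the 1,957 pairs with a called gap at M06-2X/def2-TZVP the order is the same at ωB97M-V/def2-TZVP for 1,832, the other way round for none and too close to call for 125; this pair is among those counted. Where a further pair of the class comes in, the gap at ωB97M-V/def2-TZVP is usually found within 0.3 kcal/mol of the gap at M06-2X/def2-TZVP; the barriers themselves move at least twice as far: 0.8 kcal/mol in the median against 0.2 kcal/mol; what is counted is what the change of level does to a pair's gap, not the error of either level. With 0.4 kcal/mol, the move of this pair's gap lies beyond the allowance of 0.3 kcal/mol; the order of the two holds, with the trifluoromethyl member the lower at M06-2X/def2-TZVP as at ωB97M-V/def2-TZVP.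

How often such an estimate holds was counted on some computed cases of the class; for further cases it may hold less often.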